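`O=[C:9]1[CH2:6][CH2:5][O:2]1`

A carbonyl group and two methylene groups are all that sit at the reacting atoms here: C9 is the carbonyl carbon, C5 and C6 are the methylene carbons, and O2 is the ring oxygen between C5 and C9. The step as drawn is `O=[C:9]1[CH2:6][CH2:5][O:2]1>>O=[C:9]=[O:2].[CH2:6]=[CH2:5]`. The step drawn here, read from left to right, is a loss of carbon dioxide from a beta-lactone ([2+2] cycloreversion to an alkene).

The reactant, `O=[C:9]1[CH2:6][CH2:5][O:2]1`, is a four-membered ring of C9, C6, C5 and O2. Going round it from the carbonyl carbon, C9 is bonded to C6, C6 to C5, C5 to O2, and O2 back to C9. C9 also carries an unlabelled oxygen by a double bond outside the ring, and that bond stays double on both sides of the arrow. C9 and O2 make up an ester group, with its single-bonded oxygen tied back through C5 and C6 to the carbonyl carbon. C5 and C6 each carry two hydrogens and no other substituent, and those hydrogens stay where they are. No atom in the drawing has a formal charge.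

Two ring bonds break: C6-C9, the carbon-carbon bond next to the carbonyl group, and C5-O2, the bond from the methylene carbon to the ring oxygen. These two lie opposite each other in the ring. The other two ring bonds, C6-C5 and O2-C9, each rise to a double bond. One molecule becomes two, and neither holds a ring: C6-C5 is now the double bond of ethene, `C=C`, and C9 in `O=C=O` bears two double-bonded oxygens and no carbon.

Barriers from the reactant at its lowest located minimum, in electronic energy, in the gas phase, on geometries optimised at B3LYP-D3(BJ)/def2-SVP. Between B3LYP-D3(BJ)/def2-SVP and B3LYP-D3(BJ)/def2-TZVP this step's barrier moves by -3.2 kcal/mol: from 41.0 kcal/mol to 37.8 kcal/mol. The class's own record, 167 steps computed alike: a median move of -3.1 kcal/mol, eight of ten from -3.9 kcal/mol to -2.3 kcal/mol: this step lies inside that span. For a next step of this class computed alike: add the class's median to the barrier at B3LYP-D3(BJ)/def2-SVP and allow for 0.8 kcal/mol: in eight of ten or more of these steps the sum lay that near the barrier at B3LYP-D3(BJ)/def2-TZVP. For this step too the sum came within the allowance: 37.9 kcal/mol, 0.1 kcal/mol from its barrier at B3LYP-D3(BJ)/def2-TZVP; without the median added the miss is 3.2 kcal/mol; this step is itself among the 167 steps counted.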